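`N#Cc1cccc([C@H:7]2[CH:6]=[CH:3][CH2:8][C:5](=O)[O:2]2)c1`

Two bonds have to break: C8-C5 and C7-O2. Four more change order. C8-C3 rises to a double bond, C6-C7 rises to a double bond, O2-C5 rises to a double bond, and C3-C6 drops to a single bond. Reading the drawing of `N#Cc1cccc([C@H:7]2[CH:6]=[CH:3][CH2:8][C:5](=O)[O:2]2)c1`, I see a six-membered ring made of C7, C6, C3, C8, C5 and O2, with a double bond between C6 and C3, a carbonyl on C5 and the cyano-bearing aryl group on C7. Cut those two bonds and the ring comes apart into the diene `[CH2:8]=[CH:3]/[CH:6]=[CH:7]\c1cccc(C#N)c1` and carbon dioxide, `O=[C:5]=[O:2]`. C5 leaves with O2 and its carbonyl oxygen. C7, C6, C3 and C8 stay behind as a chain of four carbons, with the aryl group on C7.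

Three practical questions come up. How high is the barrier to losing carbon dioxide from this ring? How much does that figure depend on the level of theory? And does the step cost energy or release it?

The saddle point and the minima on both sides were optimised at B3LYP-D3(BJ)/def2-SVP in the gas phase. Barriers are counted from the reactant at its lowest located minimum; unless something else is named they are given in electronic energy, in the gas phase, at B3LYP-D3(BJ)/def2-SVP. The two other levels are single points on those same structures.

For the first of these, in electronic energy in the gas phase, the change from B3LYP-D3(BJ)/def2-SVP to PBE0-D3(BJ)/def2-TZVP//B3LYP-D3(BJ)/def2-SVP raises the barrier, counted from the reactant at its lowest located minimum, by 3.4 kcal/mol. For the second, in electronic energy in the gas phase, the change from B3LYP-D3(BJ)/def2-SVP to ωB97X-D/def2-SVP//B3LYP-D3(BJ)/def2-SVP raises the barrier, counted from the reactant at its lowest located minimum, by 8.8 kcal/mol.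

As for the height of the barrier itself, keeping the structures of the saddle point and of the minima on both sides as B3LYP-D3(BJ)/def2-SVP gave them, the barrier in electronic energy above the reactant at its lowest located minimum in the gas phase is 38.3 kcal/mol at B3LYP-D3(BJ)/def2-SVP, 41.7 kcal/mol at PBE0-D3(BJ)/def2-TZVP and 47.1 kcal/mol at ωB97X-D/def2-SVP.

Now the balance between the ring on one side and the diene with carbon dioxide on the other. The step carries a reaction energy of -0.9 kcal/mol in electronic energy between the separate, relaxed molecules of the two sides at B3LYP-D3(BJ)/def2-SVP in the gas phase. Next comes a reaction energy of 0.9 kcal/mol in electronic energy between the separate, relaxed molecules of the two sides at PBE0-D3(BJ)/def2-TZVP//B3LYP-D3(BJ)/def2-SVP in the gas phase. The last entry is a reaction energy of 3.9 kcal/mol in electronic energy between the separate, relaxed molecules of the two sides at ωB97X-D/def2-SVP//B3LYP-D3(BJ)/def2-SVP in the gas phase.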